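`C/[CH:4]=[CH:3]\CO.N#Cc1cccc([C:8](=[O:5])[O:1][OH:6])c1`

Read as drawn, the double bond joining C3 and C4 carries a methyl group on C4 and a hydroxymethyl group on C3. In the other partner, O6 bears H6 and is bound to O1, which leads to the carbonyl carbon C8. That carbon carries O5 and an aromatic ring with a cyano group in the meta position. The whole step is `C/[CH:4]=[CH:3]\CO.N#Cc1cccc([C:8](=[O:5])[O:1][OH:6])c1>>C[C@@H:4]1[C@H:3](CO)[O:6]1.N#Cc1cccc([C:8]([OH:5])=[O:1])c1`.

The step drawn here, read from left to right, is an epoxidation of an alkene by a peracid (the Prilezhaev reaction).

C4-O6, C3-O6 and H6-O5 form, while O6-H6 and O6-O1 break. C3, C4 and O6 end up in a three-membered ring, and the other partner ends up as a carboxylic acid.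

From the structures one would expect the methyl group on C4 to lower the barrier. The forecaster judged the hydroxymethyl group on C3 to be roughly neutral overall. The forecaster reasoned that the cyano group would make this peracid somewhat more reactive than one without it. For the energy of the whole step, the forecaster reasoned that a weak oxygen-oxygen bond and the alkene pi bond would be traded for two strong carbon-oxygen bonds. The forecaster expected a clear release of energy despite the cost of the three-membered ring.

How high, then, is the barrier? What follows is electronic energy at ωB97M-V/def2-TZVP on geometries from B3LYP-D3(BJ)/def2-SVP in the gas phase, with each barrier counted from the separated molecules, wherever nothing else is named. The calculation gives a 16.0 kcal/mol barrier at ωB97M-V/def2-TZVP//B3LYP-D3(BJ)/def2-SVP in the gas phase, in electronic energy, above the separated molecules. The blind forecast of 14.0 kcal/mol for the barrier in electronic energy above the separated molecules at ωB97M-V/def2-TZVP//B3LYP-D3(BJ)/def2-SVP in the gas phase came out 2.0 kcal/mol too low, which counts as a hit.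

The separated molecules are one starting point for the count. The two partners also form a complex, and from that minimum the same saddle point stands at a 22.4 kcal/mol barrier at ωB97M-V/def2-TZVP//B3LYP-D3(BJ)/def2-SVP in the gas phase, in electronic energy, above the complex of the two partners. Turning to the gap between the two starting points, counted from the complex of the two partners the barrier in electronic energy at B3LYP-D3(BJ)/def2-SVP in the gas phase is 10.2 kcal/mol higher than counted from the separated molecules. The depth of the complex is no sharp number here: in a double-zeta basis close partners borrow each other's basis functions, and that lowers both the complex and the transition state by a few kcal/mol against the separated molecules.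

The next question concerns the method, with the structures left untouched. Level after level on the same structures (the saddle point and the minima on both sides, from B3LYP-D3(BJ)/def2-SVP), the barrier in electronic energy above the separated molecules in the gas phase reads 4.1 kcal/mol at B3LYP-D3(BJ)/def2-SVP, 2.5 kcal/mol at B3LYP-D3(BJ)/6-31G(d), 17.6 kcal/mol at M06-2X/6-311+G(d,p), 7.7 kcal/mol at PBE0-D3(BJ)/def2-SVP and 16.0 kcal/mol at ωB97M-V/def2-TZVP. Taken one at a time, set against B3LYP-D3(BJ)/def2-SVP, B3LYP-D3(BJ)/6-31G(d)//B3LYP-D3(BJ)/def2-SVP lowers the barrier, counted from the separated molecules, by 1.6 kcal/mol; both barriers are in electronic energy in the gas phase. Next, set against B3LYP-D3(BJ)/def2-SVP, M06-2X/6-311+G(d,p)//B3LYP-D3(BJ)/def2-SVP raises the barrier, counted from the separated molecules, by 13.5 kcal/mol; both barriers are in electronic energy in the gas phase. In the same comparison, set against B3LYP-D3(BJ)/def2-SVP, PBE0-D3(BJ)/def2-SVP//B3LYP-D3(BJ)/def2-SVP raises the barrier, counted from the separated molecules, by 3.6 kcal/mol; both barriers are in electronic energy in the gas phase.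

The solvent shifts come last. Going from the gas phase to a conductor-like polarizable continuum model of acetonitrile at B3LYP-D3(BJ)/def2-SVP, in electronic energy, moves the barrier, counted from the separated molecules, by 0.4 kcal/mol: the two values count as about the same. Next to it, going from the gas phase to the SMD (solvation model based on density) continuum model of acetonitrile at B3LYP-D3(BJ)/def2-SVP, in electronic energy, raises the barrier, counted from the separated molecules, by 1.1 kcal/mol. With the other solvent, going from the gas phase to a conductor-like polarizable continuum model of toluene at B3LYP-D3(BJ)/def2-SVP, in electronic energy, moves the barrier, counted from the separated molecules, by 0.3 kcal/mol: the two values count as about the same. Finally, going from the gas phase to the SMD (solvation model based on density) continuum model of toluene at B3LYP-D3(BJ)/def2-SVP, in electronic energy, moves the barrier, counted from the separated molecules, by 0.7 kcal/mol: the two values count as about the same.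

Beyond the saddle point lie the products. The path ends with a reaction energy of -63.3 kcal/mol at ωB97M-V/def2-TZVP//B3LYP-D3(BJ)/def2-SVP in the gas phase, in electronic energy, between the minima at the two ends of the path. Beside it stands a reaction energy of -63.9 kcal/mol at B3LYP-D3(BJ)/def2-SVP in the gas phase, in electronic energy, between the minima at the two ends of the path. The step carries a reaction energy of -56.1 kcal/mol at ωB97M-V/def2-TZVP//B3LYP-D3(BJ)/def2-SVP in the gas phase, in electronic energy, between the separate, relaxed molecules of the two sides. The blind forecast of -55.0 kcal/mol for the reaction energy in electronic energy between the separate, relaxed molecules of the two sides at ωB97M-V/def2-TZVP//B3LYP-D3(BJ)/def2-SVP in the gas phase came out 1.1 kcal/mol too high, which counts as a hit.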